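`C[C:6](CCC#N)([CH3:3])[N+:7](C)(C)[O-:4]>>C[C:6](CCC#N)=[CH2:3].C[N:7](C)[OH:4]`

`C[C:6](CC1CC1)([CH3:3])[N+:7](C)(C)[O-:4]>>C[C:6](CC1CC1)=[CH2:3].C[N:7](C)[OH:4]`

Read from left to right, both reactions drawn here are of one class: each is a Cope elimination.

The single change between the two structures is one group: the cyanomethyl member carries a methylene group ending in a cyano group, and the cyclopropyl member carries at the same position a ring of three carbon atoms. Each reactant is a tertiary amine oxide. N7 bears two methyl groups, the oxygen O4 and the carbon C6, with a formal positive charge on N7 and a formal negative charge on O4. C6 carries no hydrogen; its four neighbours are N7, the methyl carbon C3, a second methyl group and a methylene carbon. The changed group is bonded to that methylene carbon, which stands between the group and C6. No atom of the group belongs to a bond that forms or breaks. In both reactions H3-O4 forms, while H3-C3 and C6-N7 break, and C3-C6 rises to a double bond. Each reaction gives two products. One is dimethylhydroxylamine, the same for both, with the former H3 on O4 and O4 on N7. The other is an alkene with its double bond between C3 and C6; the alkene of the cyanomethyl member keeps the cyano group, and that of the cyclopropyl member keeps the ring.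

Each structure is the one optimised at B3LYP-D3(BJ)/def2-SVP, whatever the level of its energy; the barriers are given in electronic energy, in the gas phase; the two barriers have the same kind of zero: the reactant at its lowest located minimum; two barriers that lie 1.0 kcal/mol or less apart count as too close to call.

At B3LYP/def2-SVP the calculation gives 16.2 kcal/mol for the cyanomethyl member and 14.6 kcal/mol for the cyclopropyl member; the gap is 1.6 kcal/mol, and the lower barrier is the cyclopropyl member's.

At B3LYP-D3(BJ)/def2-SVP one finds a barrier of 18.0 kcal/mol for the cyanomethyl member and of 16.0 kcal/mol for the cyclopropyl member; the gap is 2.0 kcal/mol, and the lower barrier is the cyclopropyl member's.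

Going from B3LYP/def2-SVP to B3LYP-D3(BJ)/def2-SVP, the barrier of the cyanomethyl member moves by +1.8 kcal/mol, that of the cyclopropyl member by +1.4 kcal/mol; the cyclopropyl member's barrier less the cyanomethyl member's makes a gap of -1.6 kcal/mol before the change and of -2.0 kcal/mol after, a move of 0.4 kcal/mol.

With 65 pairs of 82 reactions of this class counted, the same change of level moves a barrier by 1.0 kcal/mol in the median and a pair's gap by 0.7 kcal/mol, sizes without sign; eight of ten gaps move by 1.8 kcal/mol or less; taken over the 49 pairs whose gap is called at B3LYP/def2-SVP: the same order at B3LYP-D3(BJ)/def2-SVP in 45, the other order in none, too close to call in 4; this pair is among those counted.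

Where a further pair of the class comes in, what the gap is at B3LYP/def2-SVP serves as the estimate at B3LYP-D3(BJ)/def2-SVP, and eight of ten stay within 1.8 kcal/mol of that; the barriers themselves move somewhat further: 1.0 kcal/mol in the median against 0.7 kcal/mol, less than twice as far; these numbers leave aside how near either level comes to the truth.

Worked on this pair: a move of 0.4 kcal/mol, within the allowance of 1.8 kcal/mol; the order of the two holds, with the cyclopropyl member the lower at B3LYP/def2-SVP as at B3LYP-D3(BJ)/def2-SVP.

How often such an estimate holds was counted on some computed cases of the class; for further cases it may hold less often.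

With the geometries unchanged, a better level, ωB97M-V/def2-TZVP, gives barriers of 27.6 kcal/mol for the cyanomethyl member and 26.2 kcal/mol for the cyclopropyl member.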